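`CC[C:4]1=[C:7](Cl)[CH2:9][N:3]=[N:1][CH2:2]1>>CC[C:4]([C:7](Cl)=[CH2:9])=[CH2:2].[N:3]#[N:1]`

`C[Si](C)(C)[C:4]1=[C:7](Cl)[CH2:9][N:3]=[N:1][CH2:2]1>>C[Si](C)(C)[C:4]([C:7](Cl)=[CH2:9])=[CH2:2].[N:3]#[N:1]`

Taken from left to right as drawn, the one reaction is a retro-Diels-Alder loss of dinitrogen from a 3,6-dihydropyridazine to a diene and so is the other.

Same in both: the left-hand side is one molecule, a six-membered ring holding two neighbouring nitrogen atoms and a carbon that carries chlorine, and the right-hand side is two molecules, dinitrogen and an open-chain diene. Ring atoms in order, for my own later use: C4, C7, C9, N3, N1, C2, and back to C4. On the left, N1-N3 and C4-C7 are the double bonds. Two bonds break, C9-N3 and C2-N1, so the ring is open and N1 and N3 stand alone as dinitrogen. N1-N3 rises to a triple bond. C4-C7 drops to a single bond. C9-C7 rises to a double bond, and so does C4-C2, with C2 and C9 as the methylene ends of the diene. The one change between the members is the group on C4: ethyl in the ethyl member, attached through carbon, and trimethylsilyl in the trimethylsilyl member, attached through silicon. It stands on C4 on both sides, an atom whose bonds change, and C2, which loses its bond to N1, is its neighbour's neighbour.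

A reaction energy is, for both members, the difference between the separate, relaxed molecules of the two sides, left-hand side subtracted from right-hand side; only the medium changes; the reaction energies stay electronic and at B3LYP-D3(BJ)/def2-SVP; the structures of reactants and products were optimised once, in the gas phase, and both media use them; lower means further towards the negative; at 1.0 kcal/mol or less apart, two reaction energies are too close to call.

In the gas phase the reaction energy of the ethyl member is -29.1 kcal/mol and that of the trimethylsilyl member -27.6 kcal/mol: a difference of 1.5 kcal/mol, and the ethyl member lies lower.

In a conductor-like polarizable continuum model of acetonitrile, -25.8 kcal/mol is computed as the reaction energy of the ethyl member, -24.1 kcal/mol as that of the trimethylsilyl member: a difference of 1.7 kcal/mol, and the ethyl member lies lower.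

Subtracting the ethyl member's reaction energy from the trimethylsilyl member's gives the energy of a formal exchange: the trimethylsilyl member's reaction forwards, the ethyl member's backwards.

The step from the gas phase to the conductor-like model of acetonitrile changes the reaction energy of the ethyl member by +3.3 kcal/mol and that of the trimethylsilyl member by +3.5 kcal/mol; that takes the difference from +1.5 kcal/mol to +1.7 kcal/mol: a change of 0.2 kcal/mol.

Within the class (315 counted pairs from 253 reactions), a reaction energy shifts by 3.2 kcal/mol in the median, a difference by 0.4 kcal/mol (sizes only); eight in ten differences change by 0.8 kcal/mol at most; a lower member is named in the gas phase in 240 pairs; in the conductor-like model of acetonitrile that member stays lower in 221, gives way in 1, and the call is too close in 18; that count includes this pair.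

If a further pair from the class is to be judged, the difference in the gas phase is kept as the estimate in the conductor-like model of acetonitrile, with 0.8 kcal/mol either way covering eight cases out of ten; the lower member stays the lower in 221 of 240 pairs that can be ranked; the 0.4 kcal/mol of a difference compares with 3.2 kcal/mol for a reaction energy on its own: at least double; the 0.8 kcal/mol reflects how the differences scatter, not how accurate the continuum model is.

This pair's own difference changes by 0.2 kcal/mol between the two settings, within the rule's 0.8 kcal/mol; in the gas phase as in the conductor-like model of acetonitrile, the lower reaction energy belongs to the ethyl member.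

How often such an estimate holds was counted on some computed cases of the class; for further cases it may hold less often.

With the geometries unchanged, a better level, ωB97M-V/def2-TZVP, gives gas-phase reaction energies of -35.0 kcal/mol for the ethyl member and -33.8 kcal/mol for the trimethylsilyl member.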